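`CC[CH:3]=[N+:1]=[N-:2].C/[CH:6]=[CH:4]/C=O`

Let us start at the board with the bonds. C3-C6 forms and N2-C4 forms, and those are the two new bonds of this step. The partners are `CC[CH:3]=[N+:1]=[N-:2]`, in which C3 is joined to N1 and N1 to N2, and `C/[CH:6]=[CH:4]/C=O`, in which C6 carries a methyl group and C4 carries the aldehyde group. C3 also bears an ethyl group. In the drawn structures C3-N1 drops to a single bond and C6-C4 drops to a single bond. We write the product as `CC[C@@H:3]1[N:1]=[N:2][C@H:4](C=O)[C@H:6]1C`, a five-membered ring as drawn, with three stereocentres at C3, C4 and C6.

At the saddle point the reacting atoms C3, N1, N2, C4 and C6 form a ring of five atoms, and the aldehyde's carbonyl group is s-cis to the reacting C6-C4 double bond. The saddle point and the minima on both sides are optimised at B3LYP-D3(BJ)/def2-SVP in the gas phase; every other level we write down is a single point on those geometries.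

Now we need an energy, and with it a convention: barriers are counted from the separated molecules; unless something else is named they are given in electronic energy, in the gas phase, at B3LYP-D3(BJ)/def2-SVP. How high does the saddle point stand above the two separate molecules? For the geometry's own level we write a 3.4 kcal/mol barrier in electronic energy above the separated molecules at B3LYP-D3(BJ)/def2-SVP in the gas phase. What does the ring closure give back? Beside the product goes a -30.3 kcal/mol reaction energy in electronic energy between the separate, relaxed molecules of the two sides at B3LYP-D3(BJ)/def2-SVP in the gas phase.

What do the other two levels say of the same step? We take them one name after the other. The next line on the board is a 4.9 kcal/mol barrier in electronic energy above the separated molecules at M06-2X/6-31G(d)//B3LYP-D3(BJ)/def2-SVP in the gas phase. Against the geometry's own level, in electronic energy in the gas phase, the change from B3LYP-D3(BJ)/def2-SVP to M06-2X/6-31G(d)//B3LYP-D3(BJ)/def2-SVP raises the barrier, counted from the separated molecules, by 1.5 kcal/mol. For the product side the single points yield a -39.9 kcal/mol reaction energy in electronic energy between the separate, relaxed molecules of the two sides at M06-2X/6-31G(d)//B3LYP-D3(BJ)/def2-SVP in the gas phase.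

Then the third level. Here we note a 7.3 kcal/mol barrier in electronic energy above the separated molecules at ωB97X-D/6-311+G(d,p)//B3LYP-D3(BJ)/def2-SVP in the gas phase. Next to the product we put a -36.2 kcal/mol reaction energy in electronic energy between the separate, relaxed molecules of the two sides at ωB97X-D/6-311+G(d,p)//B3LYP-D3(BJ)/def2-SVP in the gas phase. As for the difference in the barrier, in electronic energy in the gas phase, the change from B3LYP-D3(BJ)/def2-SVP to ωB97X-D/6-311+G(d,p)//B3LYP-D3(BJ)/def2-SVP raises the barrier, counted from the separated molecules, by 3.9 kcal/mol.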